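The forecaster could see the structures and the bonds that change, and it could see no energy, no length and no bond order. Its drawing was this: `C[C@:4]12[C@@H](Oc3ccccc3)C[C@H:6]([CH:5]=[N:1]1)[N:7]=[N:3]2>>C[C:4]1=[N:1][CH:5]=[CH:6]C[C@@H]1Oc1ccccc1.[N:7]#[N:3]`. The step drawn here, read from left to right, is a retro-Diels-Alder loss of dinitrogen from the bridged adduct of an azine and an alkene or allene.

What does the drawing fix? C4 and C6 are the bridgeheads, and three two-atom bridges join them: N3 and N7, then N1 and C5, then the saturated bridge of a methylene and the carbon with the phenoxy group. C4 carries a methyl group. C6 carries one hydrogen and is bonded to the imine carbon C5. Two bonds break, C4-N3 and N7-C6, and N3 and N7 depart as dinitrogen. C4-N1 rises to a double bond, C6-C5 rises to a double bond, N3-N7 rises to a triple bond, and C5-N1 drops to a single bond. Three things cannot be read off: the height of the barrier, the lengths of the breaking bonds and the place of the transition state on the path.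

What could be reasoned from the structures alone? The forecaster judged the barrier from bridged azo compounds, and it thought the imine nitrogen and the substitution at C4 should lower it slightly below that of a purely carbocyclic analogue. The forecaster argued that the departing dinitrogen and the conjugation of the product should make the step strongly exothermic. The forecaster concluded that such a step should have no late transition state. The forecaster reasoned that cleaving two sigma bonds would still demand stretching of both, and that the transition state should lie near the middle of the path. The forecaster reasoned that the centre left at C4 would be tertiary, nitrogen-substituted and well stabilized. It expected C4-N3 to be the more advanced bond for that reason. The forecaster expected the separation of N7 from the secondary carbon C6 to lag somewhat. Both bonds should stretch, and C4-N3 should end up the longer of the two.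

Each of these claims needs its number, and each number needs a convention. The level is ωB97M-V/def2-TZVP//B3LYP-D3(BJ)/def2-SVP in the gas phase, the energies are given in electronic energy and a barrier is counted from the reactant at its lowest located minimum, unless something else is named. How far apart do the two sides lie? The calculation sets a reaction energy of -34.6 kcal/mol at ωB97M-V/def2-TZVP//B3LYP-D3(BJ)/def2-SVP in the gas phase, in electronic energy, between the separate, relaxed molecules of the two sides. How high is the pass between them? It comes out as a barrier of 10.0 kcal/mol at ωB97M-V/def2-TZVP//B3LYP-D3(BJ)/def2-SVP in the gas phase, in electronic energy, above the reactant at its lowest located minimum. The blind forecast of 31.0 kcal/mol for the barrier in electronic energy above the reactant at its lowest located minimum at ωB97M-V/def2-TZVP//B3LYP-D3(BJ)/def2-SVP in the gas phase turned out 21.0 kcal/mol too high.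

Is the structure at the top a true saddle point? The optimised geometry has a single imaginary frequency of 494i cm-1. Of the stretching of the two breaking bonds in the imaginary mode, C4-N3 makes up 43%, and of the stretching of the two breaking bonds in the imaginary mode, N7-C6 makes up 57%.

Now the breaking bonds, one at a time. The optimised structures show C4-N3 at 1.52 Å at the reactant end of the path, then C4-N3 at 1.80 Å at the transition state. The forecast of 2.15 Å for C4-N3 turned out 0.35 Å too long. The second pair of structures shows N7-C6 at 1.51 Å at the reactant end of the path, then N7-C6 at 1.83 Å at the transition state. The forecast of 1.98 Å for N7-C6 turned out 0.15 Å too long, which counts as a hit.

Lengths alone leave open how much bonding remains, and a scale is needed for that. The charges are IAO charges and the bond orders are of Wiberg's kind, in the IAO basis, at B3LYP-D3(BJ)/def2-SVP. What do the atoms of the first breaking bond carry? The charges run from 0.18 e on C4 at the reactant end of the path to 0.19 e on C4 at the transition state, and from -0.10 e on N3 at the reactant end of the path to -0.07 e on N3 at the transition state.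

What remains of the two bonds at the saddle point? The calculation has a C4-N3 bond order of 0.58 and an N7-C6 bond order of 0.58. And the bonds of the ring between them? There stand a C4-N1 bond order of 1.24 and a C6-C5 bond order of 1.24. Beside these come an N3-N7 bond order of 2.33 and a C5-N1 bond order of 1.59.

One question remains: where on the path does this structure lie? Along the path N7-C6 and C4-N3 change together, and along the path the bonds change in one stage. N7-C6 and C4-N3 are about equally far along at the transition state. On average the two breaking bonds stand at 37% of their change in bond order at the transition state. The blind forecast that the transition state would be central does not hold: this is an early transition state.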